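What can be read off the drawings before any energy is known? The methyl member starts from `C/[N:1]=[C:5](/C)[C:2](=O)[OH:4]` and ends at `C[N:1]([OH:4])[C:5](C)=[C:2]=O`; the hydrogen member starts from `C/[N:1]=[CH:5]\[C:2](=O)[OH:4]` and ends at `C[N:1]([OH:4])[CH:5]=[C:2]=O`. In each, N1 carries a methyl group and is doubly bonded to C5, C5 is joined to the carboxyl carbon C2, and C2 bears the hydroxyl oxygen O4. The bond O4-N1 forms, and C2-O4 breaks. C5-N1 drops to a single bond, and C2-C5 rises to a double bond. The reacting atoms form a ring of four atoms at the transition state. The group that varies sits on C5, an atom of that ring that neither receives nor gives up the migrating oxygen.

What would that group do to the barrier? The forecaster reasoned that a methyl group on C5 would feed electron density into the cumulated framework that develops there. A hydrogen was expected to offer no such help. The forecaster thought the methyl group would stay clear of the migrating oxygen and of the methyl group on nitrogen. It reasoned that the methyl group would also stabilise the starting imine, which should eat into the gain. The forecaster expected the methyl member to have the lower barrier by a small margin.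

To test this an energy convention has to be fixed: unless something else is named, an energy here is an electronic energy at ωB97M-V/def2-TZVP on geometries from B3LYP-D3(BJ)/def2-SVP in the gas phase, and a barrier is counted from the minimum at the reactant end of the path. As to which member comes out below, the blind forecast that the methyl member would have the lower barrier does not hold: the barrier in electronic energy above the minimum at the reactant end of the path at ωB97M-V/def2-TZVP//B3LYP-D3(BJ)/def2-SVP in the gas phase for the hydrogen member, 90.8 kcal/mol, is lower than that for the methyl member, 95.1 kcal/mol. The barrier in electronic energy above the minimum at the reactant end of the path at ωB97M-V/def2-TZVP//B3LYP-D3(BJ)/def2-SVP in the gas phase of the methyl member lies 4.3 kcal/mol above that of the hydrogen member. On the size of the gap, the blind forecast of 1.5 kcal/mol for the gap by which the methyl member would lie below the other, both barriers taken in electronic energy above the minimum at the reactant end of the path at ωB97M-V/def2-TZVP//B3LYP-D3(BJ)/def2-SVP in the gas phase, came out 5.8 kcal/mol too large.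

Where does each step end? In the calculation, the reaction energy in electronic energy between the minima at the two ends of the path at ωB97M-V/def2-TZVP//B3LYP-D3(BJ)/def2-SVP in the gas phase for the methyl member, 59.1 kcal/mol, is higher than that for the hydrogen member, 54.5 kcal/mol.

What has to be known about the two saddle points? For the words on bond change, the bond orders are of Wiberg's kind, in the IAO basis, at B3LYP-D3(BJ)/def2-SVP. For the oxygen in flight, the two members are about the same in the O4-N1 distance, the C2-O4 distance, the share of its change in bond order that O4-N1 has made and the share of its change in bond order that C2-O4 has made, all at the transition state. On the position along the path, the transition state is central in both members.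

How does the pair look at the level of the geometries? There the optimised structures give a barrier for the methyl member of 90.4 kcal/mol in electronic energy above the minimum at the reactant end of the path at B3LYP-D3(BJ)/def2-SVP in the gas phase. The other structure comes to a barrier for the hydrogen member of 87.2 kcal/mol in electronic energy above the minimum at the reactant end of the path at B3LYP-D3(BJ)/def2-SVP in the gas phase.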